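`CC(=O)[C:1]#[N+:5][O-:2].CO[C@H](C)[CH:9]=[O:8]`

An acetyl group sits directly on C1, the carbon end of the nitrile oxide, and next to the aldehyde carbon C9 stands a stereocentre bearing a methoxy group, a methyl group and a hydrogen. The step as drawn: `CC(=O)[C:1]#[N+:5][O-:2].CO[C@H](C)[CH:9]=[O:8]>>CO[C@H](C)[C@H:9]1[O:2][N:5]=[C:1](C(C)=O)[O:8]1`. The step drawn here, read from left to right, is a 1,3-dipolar cycloaddition of a nitrile oxide to a carbonyl group.

Take the nitrile oxide: its reacting part is the chain of three atoms C1, N5 and O2. C1 is triply bonded to N5, and N5 is singly bonded to O2. N5 carries the formal plus charge and O2 the formal minus charge. Beyond N5, the one substituent on C1 is the acetyl group, whose ketone carbonyl is drawn the same on both sides of the arrow and has no bond on the list of changes.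

The partner is an aldehyde. C9 is doubly bonded to O8 and carries its own hydrogen, and its remaining bond goes to the stereocentre, which stands outside the reacting atoms and keeps its drawn configuration in the product.

Two bonds form: C1-O8, joining the carbon end of the nitrile oxide to the aldehyde oxygen, and O2-C9, joining the oxygen end to the aldehyde carbon. O8-C9 drops to a single bond. C1-N5 is drawn as a triple bond on the left and a double bond on the right. N5-O2 is drawn single on both sides.

New in the product is a ring of C9, O2, N5, C1 and O8, with no formal charges. C1 now bears the acetyl group, O8 and its double bond to N5. C9 now bears two ring oxygens, its hydrogen and the side chain, and is drawn as a new stereocentre.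

In this class two molecules meet at the saddle point; level, geometries and harmonic frequencies: B3LYP-D3(BJ)/def2-SVP, gas phase; both barriers count from the separated molecules. The energy that vibrations keep at absolute zero, the zero-point energy, differs between starting point and saddle point: that difference is added. The barrier goes from 8.6 kcal/mol in electronic energy to 10.0 kcal/mol with zero-point energy: by +1.4 kcal/mol. Four in five of 47 counted reactions of the class show a correction from +0.7 kcal/mol to +1.7 kcal/mol, median +1.0 kcal/mol. Among these reactions a correction of +1.0 kcal/mol brought the electronic barrier to the one with zero-point energy, within a margin of 0.7 kcal/mol, in at least four cases in five. Here: 9.6 kcal/mol by the sum, 10.0 kcal/mol by the calculation: 0.4 kcal/mol apart, inside the margin.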